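The reactant of `C[Si](C)(C)/[C:5](=[CH:2]/[C:8](C)=[O:4])[CH3:9]>>C[Si](C)(C)[C:5](/[CH:2]=[C:8](/C)[OH:4])=[CH2:9]` is an enone: the alkene carbon C5 carries a trimethylsilyl group and the methyl carbon C9, its alkene partner C2 carries one hydrogen and the carbonyl carbon C8, and C8 carries a second methyl group beside the carbonyl oxygen O4. The step drawn here, read from left to right, is a [1,5] sigmatropic shift of hydrogen from a methyl group, cis to the carbonyl group, to the oxygen of an enone or enal, giving a dienol. The hydrogen in question is H9, one of the three on C9, and O4 stands four bonds from C9 along the chain through C5, C2 and C8. The C9-H9 bond breaks and the H9-O4 bond forms. Along the chain between these two atoms, C9-C5 rises to a double bond, C5-C2 drops to a single bond, C2-C8 rises to a double bond, and C8-O4 drops to a single bond. New in the product `[CH2:9]=[C:5](/[CH:2]=[C:8](/C)[OH:4])[Si](C)(C)C` are the hydroxyl group on C8 and the methylene end C9 on the silyl-bearing carbon C5. Barriers from the reactant at its lowest located minimum, in electronic energy, in the gas phase, on geometries optimised at B3LYP-D3(BJ)/def2-SVP. From B3LYP-D3(BJ)/def2-SVP to ωB97M-V/def2-TZVP this step's barrier goes from 28.2 kcal/mol to 31.4 kcal/mol: by +3.2 kcal/mol. In its class 225 steps are computed alike, median move +2.9 kcal/mol; the middle eight tenths reach from +2.1 kcal/mol to +3.7 kcal/mol: this step lies inside that span. Take the barrier at B3LYP-D3(BJ)/def2-SVP of a next step computed alike and add the median of its class; the barrier at ωB97M-V/def2-TZVP should lie within 0.8 kcal/mol of that: eight of ten or more of the counted steps lay inside. The bare distance between this step's two barriers is 3.2 kcal/mol; after the median is added the sum, 31.1 kcal/mol, stands 0.3 kcal/mol away, within the allowance. This step belongs to the 225 steps counted.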